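Notes to self, starting from the drawing: `FC(F)(F)[C:1]([O:8][C@@H:6](c1ccoc1)[CH:9]=[CH2:2])=[NH:3]>>FC(F)(F)[C:1](=[O:8])[NH:3][CH2:2]/[CH:9]=[CH:6]/c1ccoc1`. On the left, C1 carries the trifluoromethyl group, is double-bonded to N3 and is single-bonded to O8. N3 has one hydrogen and nothing else. The other neighbour of O8 is C6, and three groups stand on that carbon: a hydrogen, a furan ring and the vinyl unit made of C9 and C2, with C2 as its methylene end. On the right, the trifluoromethyl group stays on C1, N3 is bonded to both C1 and C2, and the furan ring stays on C6.

Reading the bonds off both sides: N3-C2 forms and O8-C6 breaks. C1-O8 rises to a double bond, N3-C1 drops to a single bond, C6-C9 rises to a double bond and C9-C2 drops to a single bond. The step drawn here, read from left to right, is a [3,3]-sigmatropic rearrangement of an allylic imidate to an amide (the Overman type).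

The geometries of the saddle point and of the minima on both sides were optimised at B3LYP-D3(BJ)/def2-SVP. At the saddle point, the reacting atoms form a ring of six atoms, in a chair shape. Every other level here is a single point on those structures. How high is the barrier at the geometry's own level? What does each other level give for this same saddle point, and which way does each shift go?

The setting, unless another is named: electronic energy, B3LYP-D3(BJ)/def2-SVP, the gas phase, with a barrier measured from the reactant at its lowest located minimum. The climb comes out as a 25.5 kcal/mol barrier at B3LYP-D3(BJ)/def2-SVP in the gas phase, in electronic energy, above the reactant at its lowest located minimum. Swapping only the basis set gives a 22.8 kcal/mol barrier at B3LYP-D3(BJ)/def2-TZVP//B3LYP-D3(BJ)/def2-SVP in the gas phase, in electronic energy, above the reactant at its lowest located minimum. Keeping that basis set and swapping the density functional gives a 31.4 kcal/mol barrier at ωB97M-V/def2-TZVP//B3LYP-D3(BJ)/def2-SVP in the gas phase, in electronic energy, above the reactant at its lowest located minimum. The third single point, with another functional and another basis set, gives a 29.8 kcal/mol barrier at ωB97X-D/6-311+G(d,p)//B3LYP-D3(BJ)/def2-SVP in the gas phase, in electronic energy, above the reactant at its lowest located minimum.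

Now the reaction energies, in the same order. The geometry's own level gives a -24.4 kcal/mol reaction energy at B3LYP-D3(BJ)/def2-SVP in the gas phase, in electronic energy, between the reactant and the product, each at its lowest located minimum. The first single point gives a -22.9 kcal/mol reaction energy at B3LYP-D3(BJ)/def2-TZVP//B3LYP-D3(BJ)/def2-SVP in the gas phase, in electronic energy, between the reactant and the product, each at its lowest located minimum. The second has a -20.0 kcal/mol reaction energy at ωB97M-V/def2-TZVP//B3LYP-D3(BJ)/def2-SVP in the gas phase, in electronic energy, between the reactant and the product, each at its lowest located minimum. The third has a -23.5 kcal/mol reaction energy at ωB97X-D/6-311+G(d,p)//B3LYP-D3(BJ)/def2-SVP in the gas phase, in electronic energy, between the reactant and the product, each at its lowest located minimum.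

Back to the barrier, each single point against the geometry's own level. For the basis-set swap, going from B3LYP-D3(BJ)/def2-SVP to B3LYP-D3(BJ)/def2-TZVP//B3LYP-D3(BJ)/def2-SVP, in electronic energy in the gas phase, lowers the barrier, counted from the reactant at its lowest located minimum, by 2.7 kcal/mol. For the second single point, going from B3LYP-D3(BJ)/def2-SVP to ωB97M-V/def2-TZVP//B3LYP-D3(BJ)/def2-SVP, in electronic energy in the gas phase, raises the barrier, counted from the reactant at its lowest located minimum, by 5.9 kcal/mol. For the third, going from B3LYP-D3(BJ)/def2-SVP to ωB97X-D/6-311+G(d,p)//B3LYP-D3(BJ)/def2-SVP, in electronic energy in the gas phase, raises the barrier, counted from the reactant at its lowest located minimum, by 4.3 kcal/mol.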